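Notes to self on one step. Start from the drawing. The left side is `[CH2:8]=[N+:6](CC(C)C)[BH-:4](C)C`. N6 carries three groups: an isobutyl group joined through its methylene carbon, then B4, then C8, a methylene end tied to N6 by a double bond. B4 holds two methyl groups and H4, and it is bonded to N6. As drawn, N6 has a formal plus charge and B4 a formal minus charge. C8 has two hydrogens and N6 on it, and that is all. So the reacting atoms are H4 on B4 and C8 on the other side of N6.

Here is the step as drawn: `CC(C)C[N+:6]([BH-:4](C)C)=[CH2:8]>>CC(C)C[N:6]([B:4](C)C)[CH3:8]`. Reading the two sides against each other, H4 sits on B4 at left and on C8 at right. One bond forms, H4-C8, and one breaks, B4-H4. C8-N6 drops to a single bond, and C8 ends up as a methyl group on N6. B4-N6 is drawn single on both sides. Both formal charges are gone on the right, where B4 has its two methyl groups and N6. The isobutyl group is drawn the same on both sides.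

The step drawn here, read from left to right, is a hydride shift from boron to carbon in the Lewis adduct of a borane and an imine. The step starts from the Lewis adduct of the borane and the imine, and the B-N bond stays; the saddle point and the path are computed here for that adduct alone, in the gas phase.

Conventions for later: the level is B3LYP-D3(BJ)/def2-SVP in the gas phase, the energies are given in electronic energy and a barrier is counted from the minimum at the reactant end of the path, unless something else is named. Also, the bond orders are of Wiberg's kind, in the IAO basis.

The atom to track is H4, with C8 and B4 as its two partners. Where does the transition state lie? The transition state lies at 22% of the stretch of the path in which the bonds change. At that spot, check H4 against C8 and B4: the point at 22% of the stretch of the path in which the bonds change has an electronic energy at B3LYP-D3(BJ)/def2-SVP in the gas phase of 26.1 kcal/mol above the minimum at the reactant end of the path, with 1.93 Å for H4-C8 (bond order 0.11), 1.27 Å for B4-H4 (0.77).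

How far have B4-H4 and H4-C8 come, as a pair, at the transition state? The two forming and breaking bonds have made 15% of their change in bond order at the transition state, on average: by that measure (under 40% early, over 60% late) it is early; where it lies on the way, in per cent of the stretch, is another measure.

How high is the transition state? The climb comes out as a 26.1 kcal/mol barrier at B3LYP-D3(BJ)/def2-SVP in the gas phase, in electronic energy, above the minimum at the reactant end of the path. Beside it stands a 25.5 kcal/mol barrier at ωB97M-V/def2-TZVP//B3LYP-D3(BJ)/def2-SVP in the gas phase, in electronic energy, above the minimum at the reactant end of the path.

The path has a single stage. Then a look at H4-C8 and B4-H4 once more: the point at 99% of the stretch of the path in which the bonds change has an electronic energy at B3LYP-D3(BJ)/def2-SVP in the gas phase of 7.3 kcal/mol below the minimum at the reactant end of the path, with 1.12 Å for H4-C8 (bond order 0.89), 2.01 Å for B4-H4 (0.04). From the point at 99% of that stretch the energy has 29.5 kcal/mol yet to fall to the minimum at the product end of the path. The step has a reaction energy of -36.8 kcal/mol at B3LYP-D3(BJ)/def2-SVP in the gas phase, in electronic energy, between the minima at the two ends of the path.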